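`[CH:1]#[N+:8][CH2-:6].C[C:2](C=O)=[CH2:4]>>C[C@@:2]1(C=O)[CH:1]=[N:8][CH2:6][CH2:4]1`

`[CH:1]#[N+:8][CH2-:6].CC(=O)N(C)[C:2](C)=[CH2:4]>>CC(=O)N(C)[C@:2]1(C)[CH:1]=[N:8][CH2:6][CH2:4]1`

Each of the two reactions drawn here, read from left to right, is a 1,3-dipolar cycloaddition of a nitrile ylide to an alkene.

Same in both: the nitrile ylide `[CH:1]#[N+:8][CH2-:6]`, a three-atom chain in which C1 carries one hydrogen and is triple-bonded to the positive N8, and N8 is joined to the negative methylene end C6. Same again: the alkene has a terminal methylene carbon, C4, double-bonded to C2, and C2 carries a methyl group. In both reactions two bonds form, C1-C2 and C6-C4, and no bond breaks as drawn. C2-C4 drops to a single bond, and the carbon-nitrogen triple bond of the ylide is drawn as a double bond in the product.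

The one group that changes is the second substituent on C2. In the formyl member's alkene, `[CH2:4]=[C:2](C)C=O`, it is a formyl group, bonded through its carbonyl carbon. In the acetyl(methyl)amino member's alkene, `[CH2:4]=[C:2](C)N(C)C(C)=O`, it is an acetyl(methyl)amino group, bonded through its nitrogen, which bears a methyl and an acetyl group. The changed group stands directly on a reacting atom, one end of the new C1-C2 bond.

The products are `C[C@@:2]1(C=O)[CH:1]=[N:8][CH2:6][CH2:4]1` and `CC(=O)N(C)[C@:2]1(C)[CH:1]=[N:8][CH2:6][CH2:4]1`. Each is a five-membered ring holding one nitrogen and one carbon-nitrogen double bond. The ring runs C2, C1, N8, C6, C4 and back to C2, and C2 keeps the methyl group and the changed group.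

Two barriers that lie 1.0 kcal/mol or less apart count as too close to call; every barrier below is an electronic energy in the gas phase; one set of geometries, from B3LYP-D3(BJ)/def2-SVP, serves both levels; the zero of both barriers is the separated molecules.

The formyl member's barrier stands at 3.8 kcal/mol and the acetyl(methyl)amino member's at 10.9 kcal/mol at M06-2X/def2-TZVP: the formyl member has the lower one, by 7.1 kcal/mol.

For the formyl member the barrier at ωB97M-V/def2-TZVP is 3.8 kcal/mol, for the acetyl(methyl)amino member it is 10.6 kcal/mol; the gap is 6.8 kcal/mol, and the lower barrier is the formyl member's.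

The barriers move by 0.0 kcal/mol for the formyl member and by -0.3 kcal/mol for the acetyl(methyl)amino member between M06-2X/def2-TZVP and ωB97M-V/def2-TZVP; the gap between the two, counted as the acetyl(methyl)amino member's barrier less the formyl member's, changes from +7.1 kcal/mol to +6.8 kcal/mol, by 0.3 kcal/mol.

Taking the counted pairs of the class together, 72 pairs of 93 reactions, by size, the median move is 0.3 kcal/mol for a barrier and 0.2 kcal/mol for a gap, and eight gaps of ten move by 0.4 kcal/mol or less; the order that is called at M06-2X/def2-TZVP, in 62 pairs, stands at ωB97M-V/def2-TZVP in 59, is turned round in none and is too close to call in 3; this pair is among those counted.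

If a further pair of this class is in question, the gap at ωB97M-V/def2-TZVP is usually found within 0.4 kcal/mol of the gap at M06-2X/def2-TZVP; against a gap's 0.2 kcal/mol, a barrier's own median move is 0.3 kcal/mol: more, but not twice as much; these numbers leave aside how near either level comes to the truth.

For this pair the gap's move is 0.3 kcal/mol: within the 0.4 kcal/mol of eight in ten; and the order stands: the lower barrier is the formyl member's at M06-2X/def2-TZVP and at ωB97M-V/def2-TZVP.

How often such an estimate holds was counted on some computed cases of the class; for further cases it may hold less often.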